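`[H]/N=[C:2](/[NH2:4])[C:8]1(C)C[C:3]1=C`

Four atoms, C2, N4, C3 and C8, make up the ring in which the bonds change at the saddle point of this step: `[H]/N=[C:2](/[NH2:4])[C:8]1(C)C[C:3]1=C>>[H]/N=[C:2]1/[NH2+:4][C:3](=C)C[C-:8]1C`. The steps classed with this one are steps that start from one molecule, taken from two public data sets and computed anew; they share one pattern of bonds with it: a carbon-nitrogen bond forms and a carbon-carbon bond breaks. Of a structure only the changing bonds, and which of them have an atom in common, decide on membership; 10 non-hydrogen atoms is the largest member's size. The reactant is one neutral molecule built on a three-membered carbon ring. C8, one corner of that ring, carries a methyl group and also C2, a carbon outside the ring. C3, the next corner, carries a methylene end through a double bond. The third corner is a plain methylene group bonded to both C3 and C8. C2 has a double bond to an imine nitrogen, which bears one hydrogen, and a single bond to N4, an amino nitrogen with two hydrogens. In the reactant, N4 stands three bonds from C3, along the chain through C2 and C8. In this step C3-N4 forms and C8-C3 breaks, which opens the three-membered ring. New in the product is a five-membered ring of C2, N4, C3, the methylene carbon and C8. N4 now bears a formal positive charge along with its two hydrogens, and C8 bears a formal negative charge along with its methyl group. C3 now bears N4 beside its double bond to the methylene end. B3LYP-D3(BJ)/def2-SVP, gas phase, for energies, geometries and harmonic frequencies alike; in this class one molecule passes through the saddle point, and both barriers count from the minimum at the reactant end of the path. No vibration is ever at rest; what all of them keep at absolute zero is the zero-point energy, and its change enters the barrier. With zero-point energy the barrier of this step reads 57.8 kcal/mol, in electronic energy 59.6 kcal/mol: they differ by the correction, -1.8 kcal/mol. Among 250 steps of this class the correction runs from -3.1 kcal/mol to -1.7 kcal/mol in four cases of five, with -2.1 kcal/mol as its median; the step told here lies inside that range. Taking 2.1 kcal/mol off the electronic barrier of each of these steps gave the one with zero-point energy to within 1.0 kcal/mol in at least four cases in five: the margin to keep. What the median correction gives here, 57.5 kcal/mol, misses the computed 57.8 kcal/mol by 0.3 kcal/mol: inside the margin.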